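The bonds that have to be made and broken can be read from the reaction `C/[N:2]=[C:6](C(F)F)/[CH:4]=[CH:1]\[O:7][SiH:9](C)C>>C[N:2](/[C:6](C(F)F)=[CH:4]\[CH:1]=[O:7])[SiH:9](C)C`: N2-Si9 forms and O7-Si9 breaks. Si9 bears one hydrogen and two methyl groups on both sides of the arrow, so a dimethylsilyl group leaves O7 and arrives at N2. The reactant is an imine joined to a silyl enol ether, and the two ends of the transfer are linked by the chain N2, C6, C4, C1, O7. N2 begins with two bonded neighbours, the methyl carbon and C6, and ends with three, having taken on Si9. O7 begins with two neighbours, C1 and Si9, and ends with C1 alone.

Neither end can change on its own. Keeping the double bond between N2 and C6 while adding N2-Si9 places a formal positive charge on the nitrogen. Taking Si9 from O7 with nothing altered at C1 leaves a formal negative charge on the oxygen. The neutral product escapes both by moving the double bonds along the chain. Read from N2 to O7, the reactant has double, single, double, single; the product has single, double, single, double. N2-C6 drops to a single bond, C6-C4 rises to a double bond, C4-C1 drops to a single bond, and C1-O7 rises to a double bond. C1 keeps its hydrogen and becomes an aldehyde carbon, and the product is a silyl enamine that carries this aldehyde group.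

Each number in a solvent rests on single points at the gas-phase geometries, in electronic energy at B3LYP-D3(BJ)/def2-SVP, and is set against the gas phase; the barrier is counted from the minimum at the reactant end of the path; up to 0.5 kcal/mol counts as about the same. For this transfer of Si9 from O7 to N2, the calculation finds a barrier of 3.8 kcal/mol in the gas phase. For acetonitrile, the conductor-like model lowers the barrier by 1.1 kcal/mol; SMD lowers it by 1.2 kcal/mol. For toluene, the conductor-like model lowers the barrier by 0.6 kcal/mol; SMD lowers it by 0.5 kcal/mol: the second counts as about the same as in the gas phase. Between the two solvents in the conductor-like model the barrier differs by 0.5 kcal/mol, which counts as about the same. The difluoromethyl group stands on C6 in both drawn structures. Charges are IAO charges. The labelled atoms are N2, C6, C4, C1, O7 and Si9 as drawn, and at them N2-Si9 forms, O7-Si9 breaks, C6-C4 and C1-O7 rise to double bonds, and N2-C6 and C4-C1 drop to single bonds. Signs aside, the labelled atoms bear about as much charge at the transition state as at the reactant end of the path. Of every 100 steps computed alike whose labelled atoms bear about as much charge, signs aside, at the transition state, acetonitrile in the conductor-like model lowers the barrier in 51, leaves it about the same in 33 and raises it in 16: this step is one of the 51 with the lower barrier; in SMD acetonitrile lowers this step's barrier.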